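`CC(=O)O[C:1]1=[C:4](C)[CH2:8][O:7][C:2](=O)[CH2:6]1`

C6-C2 and C8-O7 are the two bonds that have to break, and no new link between atoms forms. In the same step C6-C1 rises to a double bond, C4-C8 rises to a double bond, O7-C2 rises to a double bond, and C1-C4 drops to a single bond. The ring `CC(=O)O[C:1]1=[C:4](C)[CH2:8][O:7][C:2](=O)[CH2:6]1` has six ring atoms, and it opens into the diene `C=C(C)C(=C)OC(C)=O` and carbon dioxide `O=C=O`.

What has been changed? C1 holds an acetoxy group in `CC(=O)O[C:1]1=[C:4](C)[CH2:8][O:7][C:2](=O)[CH2:6]1` and an acetyl group in `CC(=O)[C:1]1=[C:4](C)[CH2:8][O:7][C:2](=O)[CH2:6]1`. The acetoxy group is joined to C1 through its oxygen, the acetyl group through its carbonyl carbon. C1 keeps all its neighbours, yet it stands in both C6-C1 and C1-C4, and C6, next to it, is one end of C6-C2.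

Does the group on C1 touch the barrier? What follows is electronic energy at ωB97M-V/def2-TZVP on geometries from B3LYP-D3(BJ)/def2-SVP in the gas phase wherever nothing else is named, with each barrier counted from the reactant at its lowest located minimum. Between the two members, going from the acetoxy member to the acetyl member raises the barrier in electronic energy above the reactant at its lowest located minimum at ωB97M-V/def2-TZVP//B3LYP-D3(BJ)/def2-SVP in the gas phase by 3.1 kcal/mol, from 44.5 kcal/mol to 47.6 kcal/mol.

Now the transition states, taken bond by bond. By bond order is meant the Wiberg bond order in the IAO basis, by charge the IAO charge, at B3LYP-D3(BJ)/def2-SVP. C6-C2 is the breaking bond with an atom next to C1. What charge does C6 carry? The charge on C6 at the transition state of the acetyl member, -0.30 e, is more positive than that at the transition state of the acetoxy member, -0.34 e.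

C8-O7 is the other breaking bond, and O7 is the atom that leaves with C2 in carbon dioxide. What charge does O7 carry? The charge on O7 at the transition state of the acetoxy member, -0.45 e, is more negative than that at the transition state of the acetyl member, -0.42 e.

How far has each bond come within a member? C8-O7 is further along than C6-C2 at the transition state of the acetoxy member, and at the transition state of the acetyl member, C8-O7 is further along than C6-C2. In the calculation, the transition state is central in both members. Set side by side, the two members are about the same in the share of its change in bond order that C6-C2 has made, the share of its change in bond order that C8-O7 has made, the charge on C8 and the charge on C2, all at the transition state.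

Where does the step end, once the diene and carbon dioxide are apart? The reaction energy in electronic energy between the separate, relaxed molecules of the two sides at ωB97M-V/def2-TZVP//B3LYP-D3(BJ)/def2-SVP in the gas phase for the acetoxy member, 2.9 kcal/mol, and that for the acetyl member, 3.5 kcal/mol, are about the same.

And the barrier from the method that supplied the geometries? The barrier in electronic energy above the reactant at its lowest located minimum at B3LYP-D3(BJ)/def2-SVP in the gas phase for the acetyl member, 42.1 kcal/mol, is higher than that for the acetoxy member, 39.4 kcal/mol.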